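As drawn, the reaction is `O=c1o[cH:3][cH:8][cH:9][cH:5]1.O=C1C[C:4](=[CH2:6])C(=O)O1>>O=C1C[C@@:4]2(C(=O)O1)[C@H:3]1OC(=O)[C@H:5]([CH:9]=[CH:8]1)[CH2:6]2`. Start with what sits at the reacting atoms. The first partner, `O=c1[cH:5][cH:9][cH:8][cH:3]o1`, is a six-membered ring of five carbons and one oxygen, with a carbonyl carbon bonded to that oxygen: a cyclic ester. C3 is bonded to the ring oxygen of the ester. C5 is bonded to the carbonyl carbon of the ester. Written with its double bonds in place, the ring has one between C3 and C8 and one between C9 and C5, and a single bond joins C9 and C8. That makes a diene with C3 and C5 as its two ends.

The second partner, `[CH2:6]=[C:4]1CC(=O)OC1=O`, is a five-membered cyclic anhydride. C4 is a ring carbon that carries the exocyclic methylene C6. Its other two neighbours are one anhydride carbonyl carbon and the ring methylene, which in turn carries the second carbonyl. C4 therefore stands directly on a carbonyl, while C6 has two hydrogens and no other group.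

Now the bonds. Each end of the diene meets one end of the double bond between C4 and C6. C5-C6 forms, joining the diene end beside the carbonyl to the methylene end. C3-C4 forms, joining the diene end beside the ring oxygen to the substituted end. Two bonds form in this step and none breaks. The ring oxygen and the ester carbonyl stay in place as a bridge between C3 and C5. The product has three bridges of two atoms each between those two bridgehead carbons: the ester pair, C8 and C9 with their double bond, and C4 and C6. The anhydride ring stays whole, with C4 as a spiro centre bearing four carbon neighbours. The drawing defines stereocentres at C3, C4 and C5.

How high is the barrier to this step? Each number in a solvent rests on single points at the gas-phase geometries, in electronic energy at B3LYP-D3(BJ)/def2-SVP, and is set against the gas phase; the barrier is counted from the complex of the two partners; up to 0.5 kcal/mol counts as about the same. The calculation gives this step a barrier of 23.0 kcal/mol in the gas phase. For acetonitrile, the conductor-like model lowers the barrier by 2.8 kcal/mol; SMD lowers it by 3.1 kcal/mol. For toluene, the conductor-like model lowers the barrier by 1.5 kcal/mol; SMD lowers it by 1.3 kcal/mol. Acetonitrile leaves the barrier 1.3 kcal/mol below where toluene leaves it, both in the conductor-like model. By charge is meant the IAO charge. The labelled atoms are C3, C5, C8 and C9 of the ester ring and C4 and C6 of the anhydride partner: C5-C6 forms, C3-C4 forms, C9-C8 rises to a double bond, and C5-C9, C8-C3 and C6-C4 each drop to a single bond. The labelled atoms bear about as much charge, whatever its sign, at the transition state as at the reactant end of the path. Take 100 steps computed alike whose labelled atoms bear about as much charge, signs aside, at the transition state: acetonitrile in the conductor-like model lowers the barrier in 47 of them, leaves it about the same in 35 and raises it in 18; this step is among the 47 with the lower barrier; in SMD acetonitrile lowers this step's barrier.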